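Student: In this loss of carbon monoxide from `[H]/N=C(\C)C(=O)C(=O)NO`, where along the path does the nitrogen change partners, and how high is the climb?

Tutor: Let us begin with what stands in the drawn structure, `[H]/N=C(\C)[C:5](=O)[C:1](=[O:4])[NH:3]O`. Two carbonyl carbons sit side by side. C1 carries its oxygen O4 and the nitrogen N3, and N3 in turn carries one hydrogen and a hydroxyl group. C5 carries its own carbonyl oxygen and, on its other side, an imine carbon that bears a methyl group. The products are `[C-:1]#[O+:4]` and `[H]/N=C(\C)[C:5](=O)[NH:3]O`. To get there, N3-C5 forms, C1-C5 breaks and N3-C1 breaks. C1 leaves with O4 alone. At the transition state N3, C1 and C5 make up a three-membered ring, and O4 hangs outside it on C1.

A forecaster who saw only these structures made four guesses. The forecaster reasoned that N3 has a lone pair and would lean toward the ketone carbon C5, so that the new bond would start to grow while N3 is still tied to C1. It reasoned that only with this bridge in place would C1-C5 stretch decisively, so N3-C5 was expected to change before C1-C5. The forecaster thought that the hydroxyl group on N3 would make the nitrogen a weaker nucleophile and would add to the cost of the attack. It reasoned that cleaving a carbon-carbon bond between two carbonyl groups with no outside help should be costly, and it guessed the barrier accordingly. The forecaster pictured one saddle point that would be central in geometry, and it expected a separate closing stage in which C1-C5 would break and carbon monoxide would leave, so the path should run in two stages.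

Now we walk along the computed path. Two conventions are needed for that. For the energies, the level is B3LYP-D3(BJ)/def2-SVP in the gas phase and the energies are given in electronic energy, unless something else is named; a barrier is counted from the minimum at the reactant end of the path. For the bonds, bond orders are Wiberg bond orders in the IAO basis.

The place to stop and look is the top of the profile, where all three sides of the small ring are present. There, at 68% of the stretch of the path in which the bonds change the electronic energy at B3LYP-D3(BJ)/def2-SVP in the gas phase is 60.7 kcal/mol above the minimum at the reactant end of the path, with N3-C5 at 1.63 Å (bond order 0.68), C1-C5 at 1.80 Å (0.53), N3-C1 at 1.63 Å (0.70). The climb itself comes out as a barrier of 60.7 kcal/mol in electronic energy above the minimum at the reactant end of the path at B3LYP-D3(BJ)/def2-SVP in the gas phase. A second level on the same geometries finds a barrier of 59.6 kcal/mol in electronic energy above the minimum at the reactant end of the path at ωB97M-V/def2-TZVP//B3LYP-D3(BJ)/def2-SVP in the gas phase. On the height, the blind forecast of 46.0 kcal/mol for the barrier in electronic energy above the minimum at the reactant end of the path at B3LYP-D3(BJ)/def2-SVP in the gas phase was 14.7 kcal/mol too low.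

Where does this saddle point stand, judged by the bonds? The blind forecast that the transition state would be central holds: judged by how far the bond changes have come, the transition state is central.

Do the three bonds take turns? In the calculation, N3-C5 is half changed at 66% of the stretch of the path in which the bonds change, and C1-C5 is half changed at 71% of that stretch. For the third side of the ring, N3-C1 is half changed at 71% of that stretch. Concerning the sequence, the blind forecast that N3-C5 would change before C1-C5 along the path stays open: the calculation does not settle it.

Next, look at the end of the stretch, and ask what is left between C1 and its two former neighbours. The optimised path shows that at 100% of the stretch of the path in which the bonds change the electronic energy at B3LYP-D3(BJ)/def2-SVP in the gas phase is 12.7 kcal/mol above the minimum at the reactant end of the path, with N3-C5 at 1.38 Å (bond order 1.16), C1-C5 at 2.57 Å (0.02), N3-C1 at 2.48 Å (0.08).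

As to the shape of the whole path, the blind forecast that the path would run in two stages does not hold: the path runs in one stage.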